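`C[C:5]1=[CH:8][S:1][C@H:2]1C(=O)C(F)(F)F`

S1-C2 is the bond that has to break in `C[C:5]1=[CH:8][S:1][C@H:2]1C(=O)C(F)(F)F>>C/[C:5]([CH:8]=[S:1])=[CH:2]\C(=O)C(F)(F)F`. The step drawn here, read from left to right, is a four-electron ring opening of a 2H-thiete. No new pair of atoms gets joined: S1-C8 rises to a double bond, C5-C2 rises to a double bond, and C8-C5 drops to a single bond. The left side is a four-membered ring of one sulfur and three carbons, with S1 between C2 and C8. C8 and C5 are the two alkene carbons of that ring. C8 carries one hydrogen, and C5 carries a methyl group. C2 is the saturated ring carbon, a stereocentre as drawn, with one hydrogen and a trifluoroacetyl group on it. The right side is an open chain with no ring, an isomer of the left side. Its sulfur is now a terminal atom, held only by C8, which makes that end a thioaldehyde. C5 joins this end to the new alkene and keeps its methyl group. C2 is now an alkene carbon and no stereocentre, and its hydrogen and trifluoroacetyl group stay on it. As drawn, the methyl group and the trifluoroacetyl group stand on the same side of C5-C2. One set of geometries, optimised at B3LYP-D3(BJ)/def2-SVP, serves both levels; electronic energies in the gas phase are used throughout; by reaction energy is meant the difference between the reactant and the product, each at its lowest located minimum. From M06-2X/def2-TZVP to ωB97M-V/def2-TZVP this step's reaction energy goes from -4.3 kcal/mol to -2.9 kcal/mol: a shift of +1.4 kcal/mol. Over 106 counted steps of this class, the shift has its median at +1.4 kcal/mol; +0.6 kcal/mol to +2.1 kcal/mol holds eight of ten; this step is among those counted and lies inside that span. For a further step in this class, add 1.4 kcal/mol to its reaction energy at M06-2X/def2-TZVP to estimate the one at ωB97M-V/def2-TZVP, with a margin of 0.8 kcal/mol (how far that span reaches from its median); that margin is on the change of level alone; the margin, 0.8 kcal/mol, is more than half of the median's 1.4 kcal/mol: the rule tells which way the reaction energy shifts rather than by how much. Worked on this step, -4.3 kcal/mol plus 1.4 kcal/mol makes -2.9 kcal/mol: the value at ωB97M-V/def2-TZVP, to the tenth; if the 1.4 kcal/mol is left out, the gap comes to 1.4 kcal/mol.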